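Read the left side of `C[Si:6](C)(C)[CH2:9][C:8](C1OCCO1)=[O:5]>>C[Si:6](C)(C)[O:5][C:8](C1OCCO1)=[CH2:9]` and you find a trimethylsilyl group on the methylene carbon C9, with the carbonyl carbon C8 right next to it. The step drawn here, read from left to right, is a 1,3-shift of a silyl group from carbon to oxygen.

What is the molecule on the left? It is a ketone, `C[Si:6](C)(C)[CH2:9][C:8](=[O:5])C1OCCO1`. Its carbonyl carbon C8 carries two groups besides O5: the methylene carbon C9 and a five-membered cyclic acetal. Count that ring and you get five atoms: the carbon bonded to C8, which also bears one hydrogen, the two oxygens bonded to that carbon, and the two methylene carbons that link those oxygens to each other.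

And the silicon? Si6 carries three methyl groups and C9, which gives it four bonds to carbon. C9 carries two hydrogens, Si6 and C8, while O5 is bonded to C8 alone. Both sides of the reaction hold the same atoms, one molecule on each side, so the step is an isomerisation.

Which bonds change? Four of them, all among the atoms Si6, C9, C8 and O5. Si6-C9 breaks. Si6-O5 forms. C9-C8 rises to a double bond. C8-O5 drops to a single bond.

What is new on the right, in `[CH2:9]=[C:8]([O:5][Si:6](C)(C)C)C1OCCO1`? It is a silyl enol ether: O5 now bears the trimethylsilyl group and links it to C8, C8 keeps the acetal ring and has a double bond to C9, and C9 is a methylene end with its two hydrogens.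

Both barriers are electronic energies in the gas phase, counted from the reactant at its lowest located minimum, on geometries from B3LYP-D3(BJ)/def2-SVP. The barrier of this step: 36.5 kcal/mol at B3LYP/def2-SVP; 37.2 kcal/mol at B3LYP-D3(BJ)/def2-SVP; the move, +0.7 kcal/mol. The 118 steps of its class computed alike show +1.0 kcal/mol in the median for that change, eight of ten between -0.1 kcal/mol and +1.7 kcal/mol: this step lies inside that span. What to allow for on a next step of this class computed alike: 1.1 kcal/mol around the barrier at B3LYP/def2-SVP with the class's median added, as in eight of ten or more of these steps. For this step the sum is 37.5 kcal/mol and the barrier at B3LYP-D3(BJ)/def2-SVP 37.2 kcal/mol: 0.3 kcal/mol apart, within the allowance; taken as it is, the barrier at B3LYP/def2-SVP misses that at B3LYP-D3(BJ)/def2-SVP by 0.7 kcal/mol; this step is itself among the 118 steps counted.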